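In `C[C:1]#[CH:7].CCC[S:8][OH:4]>>CCC[S@:8]([C:1](C)=[CH2:7])=[O:4]`, C7-H4 and C1-S8 form and O4-H4 breaks. The step drawn here, read from left to right, is a syn addition of a sulfenic acid to an alkyne over five centres, giving the vinyl sulfoxide. Partner A is `[CH:7]#[C:1]C`, which bears C1 and C7, and partner B is `CCC[S:8][OH:4]`, which bears O4, H4 and S8.

The drawn structures settle which atoms take part. In partner A, C1 bears the methyl group and C7 carries one hydrogen at the end of the alkyne. In partner B, S8 bears the propyl chain and is joined to O4, which holds H4. H4 moves from O4 to C7, and S8 attaches to C1, so the sulfur ends up on the carbon that bears the methyl group. Several questions are open. How long are the three bonds at the saddle point? Does H4 leave O4 before it reaches C7, or do the two changes run as one? Where between the two ends of the path does the transition state lie?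

The optimised structure has C7-H4 at 1.44 Å and C1-S8 at 2.39 Å and O4-H4 at 1.17 Å at the transition state. The path begins from O4-H4 at 0.98 Å at the reactant end of the path. At its other end stand C7-H4 at 1.09 Å at the product end of the path and C1-S8 at 1.83 Å.

Lengths alone leave open how far each bond has come. Here bond orders are Wiberg bond orders in the IAO basis and charges are IAO charges, at B3LYP-D3(BJ)/def2-SVP. The saddle point carries a C7-H4 bond order of 0.37 at the transition state, a C1-S8 bond order of 0.37 and an O4-H4 bond order of 0.51, and the two alkyne carbons show a C7-C1 bond order of 2.35. In terms of progress, on average the three forming and breaking bonds stand at 41% of their change in bond order. For the transfer of H4, at the transition state, O4-H4 and C7-H4 are about equally far along, and along the path O4-H4 and C7-H4 change together. Along the path the bonds change in one stage, with a synchronicity of 0.96 at the transition state. This is a central transition state.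

What happens to the charges on the sulfur and on the carbon that receives H4? The sulfur appears as S8 with a charge of 0.31 e at the reactant end of the path, then as S8 with a charge of 0.59 e at the transition state. The receiving carbon appears as C7 with a charge of -0.26 e at the reactant end of the path, then as C7 with a charge of -0.36 e at the transition state.

How high is the barrier? What follows is free energy (harmonic, 1 M) at PBE0-D3(BJ)/def2-TZVP on geometries from B3LYP-D3(BJ)/def2-SVP in the gas phase, with each barrier counted from the separated molecules, wherever nothing else is named. The calculation gives a barrier that comes to 14.1 kcal/mol in free energy (harmonic, 1 M) above the separated molecules at PBE0-D3(BJ)/def2-TZVP//B3LYP-D3(BJ)/def2-SVP in the gas phase.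

What does it cost, in electronic energy, to bend each partner into shape, and what comes back once they interact? The electronic distortion energy of partner A at B3LYP-D3(BJ)/def2-SVP in the gas phase, 19.2 kcal/mol, and that of partner B, 20.0 kcal/mol, are about the same. The 19.2 kcal/mol of electronic energy to distort partner A, the 20.0 kcal/mol of electronic energy to distort partner B and the electronic interaction energy of -30.8 kcal/mol between them add up to the barrier of 8.4 kcal/mol in electronic energy above the separated molecules at B3LYP-D3(BJ)/def2-SVP in the gas phase.

Where does the step end? Its end point is `C=C(C)[S@](=O)CCC`, with a reaction energy of -24.6 kcal/mol in free energy (harmonic, 1 M) between the separate, relaxed molecules of the two sides at PBE0-D3(BJ)/def2-TZVP//B3LYP-D3(BJ)/def2-SVP in the gas phase. For steps of this kind the more reliable ωB97M-V/def2-TZVP puts the barrier about 8 kcal/mol higher than PBE0-D3(BJ)/def2-TZVP does. For steps of this kind ωB97M-V/def2-TZVP puts the reaction energy about 6 kcal/mol higher than PBE0-D3(BJ)/def2-TZVP does, which would make it about -19 kcal/mol in free energy for this step.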